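Start with what you can read off the drawing, the groups on and next to the reacting atoms: `COC(=O)OC[CH2:5][N+:4]#[C-:6]>>COC(=O)OC[CH2:5][C:6]#[N:4]`. As drawn, from left to right, this step is a rearrangement of an isocyanide to a nitrile.

So which atoms do you watch? Three of them: C5, N4 and C6. In the reactant, C5 is a methylene carbon with two hydrogens. Its two other neighbours are N4 on one side and a second methylene group on the other. That second methylene group carries an oxygen, and this oxygen belongs to a methyl carbonate group. Follow the chain away from C5 and you pass one further carbon and one oxygen, then reach the carbonyl carbon, which also bears a methoxy group. Now look at the other end. N4 bears a formal positive charge, C6 bears a formal negative charge, and the two atoms share a triple bond. The two formal charges cancel, and the molecule as a whole is neutral. What does C6 carry besides N4? Nothing: it is the terminal atom of the chain, with neither a hydrogen nor a carbon on it.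

Which bonds change? Two of them: C5-C6 forms and C5-N4 breaks. N4 and C6 stay joined to each other, so the pair stays on the chain and C5 changes its partner within that pair. What about the methyl carbonate group, the second methylene group and the hydrogens on C5? None of their bonds is among the changes. In the product the new bond joins C5 to C6, the formal charges are gone, and N4 stands at the end of the chain as the terminal atom of a cyano group.

Both barriers are electronic energies in the gas phase, counted from the reactant at its lowest located minimum, on geometries from B3LYP-D3(BJ)/def2-SVP. From B3LYP-D3(BJ)/def2-SVP to ωB97M-V/def2-TZVP this step's barrier goes from 43.8 kcal/mol to 38.0 kcal/mol: by -5.8 kcal/mol. That move has a median of -5.0 kcal/mol in its class (192 steps computed alike) and runs from -5.7 kcal/mol to -4.8 kcal/mol in eight of ten: this step lies under the lower end of that span. Add the class's median to a barrier at B3LYP-D3(BJ)/def2-SVP: in eight of ten or more of these steps the sum lay within 0.7 kcal/mol of the barrier at ωB97M-V/def2-TZVP; on a next step of the class allow for as much. This step's own sum, 38.8 kcal/mol, misses its barrier at ωB97M-V/def2-TZVP by 0.8 kcal/mol: more than the allowance.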